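Let us start with what the forecaster had on the board: the two structures, the bonds that change, the level, the medium and the question. It had no number of the calculation, and we keep that in mind as we go. Here is the step as drawn: `[N-:9]=[N+:2]=[O:7].CCC[CH:3]=[CH2:6]>>CCC[C@@H:3]1[O:7][N:2]=[N:9][CH2:6]1`. As drawn, from left to right, this step is a 1,3-dipolar cycloaddition of nitrous oxide to an alkene. Partner A is `[N-:9]=[N+:2]=[O:7]`, which bears N2, O7 and N9, and partner B is `[CH2:6]=[CH:3]CCC`, which bears C3 and C6.

Let us read the labels together. In partner A the chain runs N9, N2, O7, with N2 in the middle; as drawn, N9 bears the negative formal charge and N2 the positive one. In partner B the double bond joins C3 and C6. C6 is a methylene end, and C3 carries the propyl chain. Two bonds form, O7-C3 and N9-C6, and these close a ring of five atoms: O7, N2, N9, C6 and C3. The propyl chain stays outside that ring, on C3.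

Now we follow the forecaster, with nothing but this drawing to go on. The forecaster reasoned that partner A was held linear and strongly stabilised, so it would have to bend considerably before the new bonds could form. It thought that the frontier orbitals of the two partners would match poorly. It expected both costs to add to the barrier.

Next came the two new bonds. The forecaster reasoned that the propyl group on C3 would set the imbalance between them. It thought that C6 would carry the larger coefficient in the donor orbital of partner B. It pictured N9 as the more electrophilic end of partner A. It expected the N9-C6 distance at the saddle point to be the shorter of the two. It reasoned that O7-C3 would stay noticeably longer because that bond would form at the substituted carbon and through the harder oxygen.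

That left the look of the saddle point. The forecaster judged that the reorganisation of partner A would push the saddle toward the middle of the path. It concluded that the transition state would be central.

Now we turn to the calculation, and we begin with the height of the climb. Unless something else is named, barriers are counted from the complex of the two partners and given in electronic energy, in the gas phase, at ωB97M-V/def2-TZVP//B3LYP-D3(BJ)/def2-SVP. For this step the calculation gives a barrier of 30.2 kcal/mol at ωB97M-V/def2-TZVP//B3LYP-D3(BJ)/def2-SVP in the gas phase, in electronic energy, above the complex of the two partners. The blind forecast of 28.0 kcal/mol for the barrier in electronic energy above the complex of the two partners at ωB97M-V/def2-TZVP//B3LYP-D3(BJ)/def2-SVP in the gas phase came out 2.2 kcal/mol too low. For the whole step, from one minimum to the other, the computed figure is a reaction energy of -10.1 kcal/mol at ωB97M-V/def2-TZVP//B3LYP-D3(BJ)/def2-SVP in the gas phase, in electronic energy, between the minima at the two ends of the path.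

What does the path look like between those two minima? The path has a single stage, and the saddle point on it has a single imaginary frequency of 446i cm-1.

How long are the new contacts at that saddle point? We take the oxygen end of the ring, where the optimised structure has an O7-C3 distance of 2.11 Å at the transition state. The forecast of 2.35 Å for O7-C3 came out 0.24 Å too long. At the nitrogen end of the ring, the same structure has an N9-C6 distance of 2.00 Å. The forecast of 2.10 Å for N9-C6 came out 0.10 Å too long, which counts as a hit. For comparison we write the closed ring beside them on the board, with an O7-C3 distance of 1.45 Å at the product end of the path and an N9-C6 distance of 1.47 Å.

Let us watch the motion at the saddle point itself. O7-C3 makes up 42% of the stretching of the two forming bonds in the imaginary mode, and N9-C6 makes up 58% of the stretching of the two forming bonds in the imaginary mode.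

We turn to the electrons now. Charges are IAO charges and bond orders are Wiberg bond orders in the IAO basis, at B3LYP-D3(BJ)/def2-SVP. Which way does charge travel between the partners? Partner A has taken up 0.17 e of charge at the transition state, and partner B has given up 0.17 e of charge at the transition state. On the alkene carbons, the board carries -0.12 e on C3 at the reactant end of the path and -0.05 e on C3 at the transition state. Beside these we write -0.31 e on C6 at the reactant end of the path and -0.28 e on C6 at the transition state.

How far have the bonds come? Among the bonds already present, the saddle point shows O7-N2 with a bond order of 1.39, C3-C6 with a bond order of 1.49 and N9-N2 with a bond order of 2.09. Now the two new bonds. The bond order of O7-C3 at the transition state, 0.32, is smaller than that of N9-C6, 0.45. O7-C3 stands at 35% of its change in bond order at the transition state, and N9-C6 stands at 46% of its change in bond order. On average the two forming bonds stand at 40% of their change in bond order. The blind forecast that the transition state would be central holds: this is a central transition state.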